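`CC/[CH:3]=[N+:8](/C)[O-:1].C[CH:9]=[CH2:4]>>CC[C@@H:3]1[N:8](C)[O:1][C@H:9](C)[CH2:4]1`

`CC/[CH:3]=[N+:8](/C)[O-:1].CO[CH:9]=[CH2:4]>>CC[C@H:3]1[N:8](C)[O:1][C@@H:9](OC)[CH2:4]1`

The pair shown is made of two reactions of a single class: each time, from left to right as drawn, a 1,3-dipolar cycloaddition of a nitrone to an alkene.

The two reactions differ in one group: the methyl member carries a methyl group on C9 of its alkene, and the methoxy member carries a methoxy group there, bound through its oxygen. On the left-hand side of each reaction stand two separate molecules: the nitrone, with its carbon-nitrogen double bond C3-N8, a positive formal charge on N8 and a negative formal charge on O1, and the alkene, with its double bond C4-C9. On the right-hand side stands one molecule, built around a ring of five atoms, C3, C4, C9, O1 and N8, with no formal charges. Two bonds are new on that side, C3-C4 and O1-C9. No bond between labelled atoms is gone entirely: C3-N8 drops to a single bond, and C4-C9 drops to a single bond. The changed group sits on C9 on each side, directly on an atom whose bonds change: on the left-hand side C9 is the alkene carbon joined to the methylene end C4, and on the right-hand side C9 is the ring carbon between O1 and C4.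

What is compared throughout is the electronic reaction energy in the gas phase; two reaction energies within 1.0 kcal/mol of each other are too close to call; otherwise the more negative one is named as the lower; the structures of reactants and products were optimised once, at B3LYP-D3(BJ)/def2-SVP, and both levels use them; right-hand side less left-hand side, taken between the separate, relaxed molecules of the two sides: that is either member's reaction energy.

At B3LYP/def2-SVP the methyl member shows a reaction energy of -23.9 kcal/mol, the methoxy member one of -26.3 kcal/mol; the methoxy member's reaction energy is the lower of the two, by 2.4 kcal/mol.

The methyl member's reaction energy at B3LYP-D3(BJ)/def2-SVP amounts to -30.4 kcal/mol, the methoxy member's to -32.5 kcal/mol: the methoxy member is lower in reaction energy by 2.1 kcal/mol.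

The difference, the methoxy member's reaction energy less the methyl member's, is itself a reaction energy: that of a formal exchange, the methoxy member's reaction run forwards and the methyl member's run backwards.

The shifts from B3LYP/def2-SVP to B3LYP-D3(BJ)/def2-SVP are -6.5 kcal/mol (the methyl member) and -6.2 kcal/mol (the methoxy member); the difference between the two changes by 0.3 kcal/mol, from -2.4 kcal/mol to -2.1 kcal/mol.

In this class, where 542 pairs of 654 reactions are counted, a pair's difference changes by a median of 0.6 kcal/mol, against 7.2 kcal/mol for a reaction energy alone, both as sizes; in eight pairs out of ten the change is 1.2 kcal/mol or less; of 382 pairs with a lower member at B3LYP/def2-SVP, that member is still the lower at B3LYP-D3(BJ)/def2-SVP in 344, the other one in 2, and the call is too close in 36; this pair is one of the pairs counted for the class.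

For one more pair from the class, carry the difference at B3LYP/def2-SVP over unchanged; eight times out of ten the difference at B3LYP-D3(BJ)/def2-SVP lies within 1.2 kcal/mol of that; in 344 of the 382 ranked pairs the lower member stays the same; for a single reaction energy the median shift is 7.2 kcal/mol: at least twice a difference's 0.6 kcal/mol; the counts compare one setting with the other and give no verdict on either level.

The rule, applied to this pair, misses by 0.3 kcal/mol, within the 1.2 kcal/mol allowed; at B3LYP/def2-SVP as at B3LYP-D3(BJ)/def2-SVP, the lower reaction energy belongs to the methoxy member.

How often such an estimate holds was counted on some computed cases of the class; for further cases it may hold less often.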